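`CC(C)[C@@:9]1(C(F)(F)F)[CH2:3][C:8](=O)[O:1]1`

How high is the barrier for this step, and what exactly does "the barrier" refer to?

Start with the drawing. C9 carries an isopropyl group and a trifluoromethyl group, and it is also bonded to O1 and to the methylene carbon C3. C8 bears a carbonyl oxygen outside the ring and is bonded to both C3 and O1. The ring as drawn has four atoms.

The whole step reads `CC(C)[C@@:9]1(C(F)(F)F)[CH2:3][C:8](=O)[O:1]1>>CC(C)[C:9](C(F)(F)F)=[O:1].O=[C:8]=[CH2:3]`.

The step drawn here, read from left to right, is a [2+2] cycloreversion of a beta-lactone to a ketene and a carbonyl compound.

C3-C9 and O1-C8 break, while C9-O1 and C3-C8 each rise to a double bond.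

What would one expect from these structures alone? The forecaster expected the trifluoromethyl and isopropyl groups to lower the barrier below that of the unsubstituted beta-lactone. It reasoned that the trifluoromethyl group should weaken C3-C9. The forecaster expected the loss of the ring and the new carbonyl double bond at C9 to offset the cost of making ketene. It concluded that the step should still be uphill overall.

Now to your question. One saddle point can be quoted by several numbers, each correct once its starting point and method are named. So we begin by fixing a convention: unless something else is named, an energy here is an electronic energy at ωB97M-V/def2-TZVP on geometries from B3LYP-D3(BJ)/def2-SVP in the gas phase, and a barrier is counted from the reactant at its lowest located minimum.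

On that footing, the calculation gives a barrier of 58.5 kcal/mol in electronic energy above the reactant at its lowest located minimum at ωB97M-V/def2-TZVP//B3LYP-D3(BJ)/def2-SVP in the gas phase.

The blind forecast of 41.0 kcal/mol for the barrier in electronic energy above the reactant at its lowest located minimum at ωB97M-V/def2-TZVP//B3LYP-D3(BJ)/def2-SVP in the gas phase lies 17.5 kcal/mol under the calculated value.

Next, the starting point. The path leading down from the saddle point ends on the reactant side in a minimum, and that minimum is a second place to start the count. Next to the first figure stands a barrier of 58.4 kcal/mol in electronic energy above the minimum at the reactant end of the path at ωB97M-V/def2-TZVP//B3LYP-D3(BJ)/def2-SVP in the gas phase.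

Now keep the geometries fixed and change only the method. The barrier in electronic energy above the reactant at its lowest located minimum in the gas phase, always with the saddle point and the minima on both sides as optimised at B3LYP-D3(BJ)/def2-SVP, comes to 55.0 kcal/mol at B3LYP-D3(BJ)/def2-SVP, 55.6 kcal/mol at B3LYP/6-31G(d), 61.6 kcal/mol at M06-2X/6-31G(d), 63.4 kcal/mol at ωB97X-D/def2-SVP and 58.5 kcal/mol at ωB97M-V/def2-TZVP.

Each method can also be set against the one that supplied the geometries. Going from B3LYP-D3(BJ)/def2-SVP to B3LYP/6-31G(d)//B3LYP-D3(BJ)/def2-SVP, in electronic energy in the gas phase, moves the barrier, counted from the reactant at its lowest located minimum, by 0.7 kcal/mol, which counts as about the same. Going from B3LYP-D3(BJ)/def2-SVP to M06-2X/6-31G(d)//B3LYP-D3(BJ)/def2-SVP, in electronic energy in the gas phase, raises the barrier, counted from the reactant at its lowest located minimum, by 6.7 kcal/mol. In the same way, going from B3LYP-D3(BJ)/def2-SVP to ωB97X-D/def2-SVP//B3LYP-D3(BJ)/def2-SVP, in electronic energy in the gas phase, raises the barrier, counted from the reactant at its lowest located minimum, by 8.5 kcal/mol.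

That leaves the question of where the step leads. The path ends with a 29.9 kcal/mol reaction energy in electronic energy between the minima at the two ends of the path at ωB97M-V/def2-TZVP//B3LYP-D3(BJ)/def2-SVP in the gas phase. Beside it stands a 28.1 kcal/mol reaction energy in electronic energy between the minima at the two ends of the path at B3LYP-D3(BJ)/def2-SVP in the gas phase. The last figure is a 33.0 kcal/mol reaction energy in electronic energy between the separate, relaxed molecules of the two sides at ωB97M-V/def2-TZVP//B3LYP-D3(BJ)/def2-SVP in the gas phase.

The blind forecast of 11.0 kcal/mol for the reaction energy in electronic energy between the separate, relaxed molecules of the two sides at ωB97M-V/def2-TZVP//B3LYP-D3(BJ)/def2-SVP in the gas phase lies 22.0 kcal/mol under the calculated value.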